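The ring of atoms in which the bonds change at the saddle point of `[H]/N=C(C)/[C:7](C)=[N:8]/[H].C[CH2:5][OH:3]>>[H]/N=C(\C)[C:7](C)([NH:8][CH2:5]C)[OH:3]` has four members: C5, O3, C7 and N8. In this step a carbon-nitrogen bond forms, a carbon-oxygen bond forms, a carbon-oxygen bond breaks and a carbon-nitrogen double bond becomes a single bond; the steps of its class, steps that start from two molecules, taken from a public data set and computed anew, all share this pattern of bonds between the same elements. Membership goes by the changing bonds and by which of them share an atom, not by what else the molecules bear; the largest member has 10 non-hydrogen atoms. One reactant is a diimine, a chain of four carbons whose two inner carbons stand side by side, each bearing a methyl group and a double bond to a nitrogen that carries one hydrogen. C7 and N8 are one such carbon and its nitrogen. The other reactant is ethanol. Its methylene carbon C5 bears a methyl group and two hydrogens besides the oxygen O3, and O3 bears one hydrogen. C5-O3 breaks, O3-C7 forms, C5-N8 forms, and C7-N8 drops to a single bond: the oxygen of ethanol is bound to the imine carbon, and its methylene carbon to the imine nitrogen. The drawn structures fix the connections at the two ends of the step; they leave open the sequence of these changes. In the product `[H]/N=C(\C)[C:7](C)([OH:3])[NH:8][CH2:5]C`, C7 is a saturated carbon that bears a methyl group, the neighbouring imine carbon, a hydroxyl group and N8, and N8 is an amine nitrogen bearing an ethyl group and a hydrogen. Measured from the separated molecules, the two barriers share one level, B3LYP-D3(BJ)/def2-SVP, which also gave geometries and harmonic frequencies; each gas counts as ideal, 1 atm, 298.15 K; in this class two molecules meet at the saddle point. To the electronic barrier are added the changes in zero-point energy and thermal enthalpy and the entropy term, which is minus the temperature times the change in entropy. +12.3 kcal/mol: that is the correction of this step, whose barrier is 65.5 kcal/mol in electronic energy and 77.8 kcal/mol in free energy. +13.3 kcal/mol is the entropy term by itself: where two molecules moved and turned freely, one unit does so at the saddle point, and the rest has become vibration. 65 steps counted for the class: a median correction of +12.3 kcal/mol, four in five between +10.7 kcal/mol and +14.0 kcal/mol; this step's correction lies inside that range. To estimate a further step of this class, add 12.3 kcal/mol to its electronic barrier and expect to be within 1.7 kcal/mol, as for at least four in five counted steps. Here: 65.5 kcal/mol plus 12.3 kcal/mol makes 77.8 kcal/mol, against 77.8 kcal/mol computed: 0.0 kcal/mol apart, inside the margin.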